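The question is how high the barrier of the step `CCOC(=O)[C@@H:9](C)[c:5]1[n:4][o:2][c:8](=O)[o:7]1>>CCOC(=O)[C@@H:9](C)[N:4]=[C:5]=[O:7].O=[C:8]=[O:2]` stands and what its transition state looks like. The forecaster reasoned that the weak N4-O2 bond should be the natural trigger. As drawn, from left to right, this step is a loss of carbon dioxide from a dioxazolone to an isocyanate (the Lossen type).

The drawn structures fix the bookkeeping. The ring runs C5, N4, O2, C8, O7 and back to C5, and C8 also carries a carbonyl oxygen. C9 carries a methyl group and the ester group, and it is bonded to C5 of the ring. C9-N4 forms, and C9-C5, N4-O2 and C8-O7 break. On the product side C5 and O7 stand in the isocyanate with N4, and C8 leaves with O2 as carbon dioxide.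

The forecaster expected the stretching of N4-O2 to open the ring. It pictured carbon dioxide departing through cleavage of C8-O7 and C9 shifting from C5 to N4 in the same step. The forecaster thought the ester group on C9 should slightly reduce its migrating aptitude. It judged that the secondary centre should offset much of that effect. The forecaster argued that the gain from forming carbon dioxide and the isocyanate would hold the barrier down. At the transition state the forecaster expected N4-O2 to be substantially broken. It expected the migration to be under way but incomplete, with C9 bridging C5 and N4. The forecaster expected C8-O7 to lag and to be only moderately stretched, since the carbon dioxide fragment should depart once N4-O2 cleavage had committed the system. The forecaster concluded that these three advances should balance and that the transition state would sit at the centre of the path.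

Now the calculation. What follows is electronic energy at ωB97X-D/def2-TZVP on geometries from B3LYP-D3(BJ)/def2-SVP in the gas phase wherever nothing else is named, with each barrier counted from the minimum at the reactant end of the path. How high is the climb from the reactant? The calculation gives a barrier of 42.6 kcal/mol in electronic energy above the minimum at the reactant end of the path at ωB97X-D/def2-TZVP//B3LYP-D3(BJ)/def2-SVP in the gas phase. The blind forecast of 32.0 kcal/mol for the barrier in electronic energy above the minimum at the reactant end of the path at ωB97X-D/def2-TZVP//B3LYP-D3(BJ)/def2-SVP in the gas phase came out 10.6 kcal/mol too low. Between the ends of the path lies a reaction energy of -44.2 kcal/mol in electronic energy between the minima at the two ends of the path at ωB97X-D/def2-TZVP//B3LYP-D3(BJ)/def2-SVP in the gas phase.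

What does the saddle point look like? It is a true saddle, with a single imaginary frequency of 393i cm-1. The bond that forms is seen at a C9-N4 distance of 2.22 Å at the transition state, and it ends at a C9-N4 distance of 1.45 Å at the product end of the path. The blind forecast of 2.15 Å for C9-N4 at the transition state came out 0.07 Å too short, which counts as a hit. In the ring, the bond from C8 to O7 opens from a C8-O7 distance of 1.39 Å at the reactant end of the path to a C8-O7 distance of 2.20 Å at the transition state. The forecast of 1.60 Å for C8-O7 came out 0.60 Å too short. The ring also opens at nitrogen, with N4-O2 going from an N4-O2 distance of 1.41 Å at the reactant end of the path to an N4-O2 distance of 1.92 Å at the transition state. The bond that carries the migrating carbon goes from a C9-C5 distance of 1.49 Å at the reactant end of the path to a C9-C5 distance of 1.57 Å at the transition state.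

Which atoms carry the motion across the saddle? Of the stretching of the four forming and breaking bonds in the imaginary mode, N4-O2 makes up 46%, and of the stretching of the four forming and breaking bonds in the imaginary mode, C8-O7 makes up 38%. The remaining two entries are these: of the stretching of the four forming and breaking bonds in the imaginary mode, C9-N4 makes up 13%, and of the stretching of the four forming and breaking bonds in the imaginary mode, C9-C5 makes up 3%.

Charges are IAO charges and bond orders are Wiberg bond orders in the IAO basis, at B3LYP-D3(BJ)/def2-SVP. Two ring bonds that stay intact show a C5-O7 bond order of 1.52 at the transition state and an O2-C8 bond order of 1.69. On the ring oxygens the calculation has O7 with a charge of -0.30 e at the reactant end of the path and O7 with a charge of -0.49 e at the transition state. Its partner in the departing unit has O2 with a charge of -0.21 e at the reactant end of the path and O2 with a charge of -0.29 e at the transition state.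

How far has each drawn bond come at the saddle point? C9-N4 stands at 13% of its change in bond order, and C9-C5 stands at 20% of its change in bond order. In the ring, N4-O2 stands at 65% of its change in bond order, and C8-O7 stands at 83% of its change in bond order. The path runs in one stage. As for the sequence, along the path N4-O2 changes before C9-N4, and along the path C9-N4 lags behind C8-O7. The four forming and breaking bonds have made 45% of their change in bond order on average at the transition state, with a synchronicity of 0.58 at the transition state. The blind forecast that the transition state would be central holds: the transition state is central.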